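On the alkyne `Fc1ccc([C:3]#[CH:5])cc1`, C3 carries a para-fluorophenyl group and C5 carries one hydrogen, and a triple bond joins the two carbons. In `[N-:2]=[N+:4]=[O:8]`, a chain of three atoms, N2 is the end nitrogen with the formal negative charge, N4 is the central nitrogen with the formal positive charge, and O8 is the oxygen at the other end; a double bond is drawn on each side of N4. The step as a whole is drawn as `[N-:2]=[N+:4]=[O:8].Fc1ccc([C:3]#[CH:5])cc1>>Fc1ccc(-[c:3]2[o:8][n:4][n:2][cH:5]2)cc1`. The step drawn here, read from left to right, is a 1,3-dipolar cycloaddition of nitrous oxide to an alkyne. Two bonds form: O8-C3 joins the oxygen to the carbon bearing the para-fluorophenyl group, and N2-C5 joins the end nitrogen to the carbon bearing the hydrogen. The C3-C5 triple bond of the alkyne and the O8-N4 and N4-N2 double bonds of nitrous oxide become ring bonds of the product `Fc1ccc(-[c:3]2[o:8][n:4][n:2][cH:5]2)cc1`, which is drawn with no formal charges. In the calculation, the reacting atoms form a ring of five atoms at the saddle point. The zero of every barrier is the separated molecules; the barriers told here are electronic energies, all at B3LYP-D3(BJ)/def2-SVP; the geometries are those optimised in the gas phase, and a solvent model enters by single-point energies on them. This step has a barrier of 23.2 kcal/mol in the gas phase and one of 24.9 kcal/mol in a conductor-like polarizable continuum model of acetonitrile, and the shift is +1.7 kcal/mol. Taking the 119 counted steps of the class together, this change of medium moves the barrier by +1.8 kcal/mol in the median; +1.4 kcal/mol to +2.3 kcal/mol covers eight of ten steps; this step, itself counted, lies within that span. Should a further step of the class come up, the class's rule gives that step's barrier in the conductor-like model of acetonitrile as the one in the gas phase plus 1.8 kcal/mol; the margin on that is 0.5 kcal/mol, the span's greatest distance from the median; the margin is as wide as the shift scatters in the class and says nothing of a model's accuracy. For the step at hand, 23.2 kcal/mol plus 1.8 kcal/mol gives 25.0 kcal/mol, while the conductor-like model of acetonitrile gives 24.9 kcal/mol; the two lie 0.1 kcal/mol apart, inside the margin; without the 1.8 kcal/mol of the rule the gap is 1.7 kcal/mol.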